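In `CS[C:4]([O:7][C@@H:1](CC(F)F)[CH2:8]C)=[S:3]`, C1 carries a difluoroethyl branch and the oxygen O7, and its neighbour C8 carries a methyl group and the hydrogen H8. O7 is joined to C4, which also bears a methylthio group and the doubly bonded sulfur S3. The step as drawn is `CS[C:4]([O:7][C@@H:1](CC(F)F)[CH2:8]C)=[S:3]>>C/[CH:8]=[CH:1]\CC(F)F.CS[C:4](=[O:7])[SH:3]`. The step drawn here, read from left to right, is a Chugaev elimination. In the drawing, H8-S3 forms, H8-C8 breaks and C1-O7 breaks. C8-C1 gains double-bond character, O7-C4 rises to a double bond and C4-S3 drops to a single bond. At the transition state the reacting atoms form a ring of six atoms.

From these structures one would expect a single stage with no intermediate. The forecaster reasoned that the substituents were ordinary alkyl groups. The difluoroethyl branch was thought to act only weakly because it would sit one carbon away from the breaking bond. The forecaster judged that neither group would move the barrier much. The sulfur S3 was expected to be a good acceptor for H8. The forecaster argued that C1-O7 would be slow to break because it was strong and polar. It expected H8-C8 to change first, with H8-S3 close behind and C1-O7 last. The forecaster concluded that the transition state would sit roughly midway overall.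

Two conventions apply to the path. Throughout, unless something else is named, barriers are counted from the minimum at the reactant end of the path and given in electronic energy, in the gas phase, at B3LYP-D3(BJ)/def2-SVP. By bond order is meant the Wiberg bond order in the IAO basis, by charge the IAO charge.

For C1-O7 and H8-S3 on the ascent, at 23% of the stretch of the path in which the bonds change, the electronic energy at B3LYP-D3(BJ)/def2-SVP in the gas phase is 28.6 kcal/mol above the minimum at the reactant end of the path, with H8-S3 at 2.15 Å (bond order 0.07), H8-C8 at 1.11 Å (0.84), C1-O7 at 1.79 Å (0.65). Where does the transition state lie? The transition state lies at 61% of the stretch of the path in which the bonds change. On its position, the blind forecast that the transition state would be central holds: early or late is judged here by the bond orders: on average the three forming and breaking bonds have come 46% of their way at the transition state (early under 40%, late over 60%), which makes it central; the place on the way, in per cent of the stretch, is a second measure. Its height comes out as a 42.8 kcal/mol barrier above the minimum at the reactant end of the path, in electronic energy at ωB97M-V/def2-TZVP//B3LYP-D3(BJ)/def2-SVP in the gas phase. The same saddle point stands at a 36.9 kcal/mol barrier above the minimum at the reactant end of the path, in electronic energy at B3LYP-D3(BJ)/def2-SVP in the gas phase. The blind forecast of 31.0 kcal/mol for the barrier in electronic energy above the minimum at the reactant end of the path at B3LYP-D3(BJ)/def2-SVP in the gas phase lies 5.9 kcal/mol under the calculated value.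

Do the bonds change together or one after the other? Along the path C1-O7 changes before H8-C8, and along the path H8-S3 lags behind C1-O7. The blind forecast that H8-C8 would change first and C1-O7 last does not hold. On the transfer of H8, the blind forecast that H8-C8 would change before H8-S3 along the path has the numbers leaning in its favour: the bond orders put H8-C8 ahead of H8-S3, though the lead is not wide enough on every measure for a firm call.

Beyond the transition state, for H8-C8 and H8-S3, at 74% of the stretch of the path in which the bonds change, the electronic energy at B3LYP-D3(BJ)/def2-SVP in the gas phase is 33.8 kcal/mol above the minimum at the reactant end of the path, with H8-S3 at 1.56 Å (bond order 0.61), H8-C8 at 1.49 Å (0.30), C1-O7 at 2.23 Å (0.11). From the point at 74% of that stretch the energy has 22.9 kcal/mol yet to fall to the minimum at the product end of the path. The calculation finds a 10.9 kcal/mol reaction energy between the minima at the two ends of the path, in electronic energy at B3LYP-D3(BJ)/def2-SVP in the gas phase. The blind forecast that the path would run in one stage holds: the path has a single stage.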